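Look at the groups on the reacting atoms in `Clc1ccc(/[CH:4]=[CH:6]/[CH2:1][N:7]=[N+:8]=[N-:2])cc1>>Clc1ccc([C@@H:4]([N:2]=[N+:8]=[N-:7])[CH:6]=[CH2:1])cc1`: a para-chlorophenyl ring and one hydrogen on C4, one hydrogen on C6, and on C1 two hydrogens and the azide chain, bound through N7. The step drawn here, read from left to right, is a [3,3]-sigmatropic shift of an allylic azide (Winstein rearrangement).

What is the reactant, then? It is a three-carbon chain, C4, C6 and C1, with the double bond C6-C4 drawn trans: the ring on C4 and the methylene carbon C1 stand on opposite sides of it. C1 is a saturated carbon. From it run the three nitrogens N7, N8 and N2, with the formal plus charge on the central N8 and the formal minus charge on the terminal N2. Now walk along the atoms from N2: N8, N7, C1, C6, C4. That is an open row of six atoms, with N2 at one end and C4, the carbon that bears the ring, at the other.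

Which bonds change? N2-C4 forms, a new bond between the two ends of that row. N7-C1 breaks. C1-C6 rises to a double bond, and C6-C4 drops to a single bond. The two nitrogen-nitrogen bonds are drawn double on both sides of the arrow. The chlorine and the benzene ring carry no changing bond.

And what do you have in the product? C4 now bears the azide through N2, beside its hydrogen, its ring and a vinyl group ending in C1: four different groups, drawn in one configuration. The formal minus charge now stands on the terminal N7.

Geometries from B3LYP-D3(BJ)/def2-SVP; on them electronic energies in the gas phase, barriers from the reactant at its lowest located minimum. From B3LYP/def2-SVP to B3LYP-D3(BJ)/def2-SVP this step's barrier goes from 28.1 kcal/mol to 25.3 kcal/mol: by -2.8 kcal/mol. For that change the class's median is -2.7 kcal/mol over 46 steps computed alike; eight of ten lie between -2.9 kcal/mol and -2.3 kcal/mol; this step lies inside that span. For a next step of this class computed alike: add the class's median to the barrier at B3LYP/def2-SVP and allow for 0.4 kcal/mol: in eight of ten or more of these steps the sum lay that near the barrier at B3LYP-D3(BJ)/def2-SVP. On this step itself 28.1 kcal/mol with the median added gives 25.4 kcal/mol, 0.1 kcal/mol from the 25.3 kcal/mol at B3LYP-D3(BJ)/def2-SVP: within that allowance; without the median added the miss is 2.8 kcal/mol; this step is one of the 46 steps counted.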